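`C[CH:2]=[N+:9]=[N-:5].c1coc([C:3]#[CH:4])n1>>C[C@H:2]1[N:9]=[N:5][CH:4]=[C:3]1c1ncco1`

`C[CH:2]=[N+:9]=[N-:5].N#CC[C:3]#[CH:4]>>C[C@@H:2]1[N:9]=[N:5][CH:4]=[C:3]1CC#N`

As drawn, from left to right, either reaction is a 1,3-dipolar cycloaddition of a diazo compound to an alkyne.

The oxazol-2-yl member, drawn first, and the cyanomethyl member, drawn second, share one partner, diazoethane, and the same set of bond changes. Diazoethane carries a methyl group on its diazo carbon C2, which is joined to the central nitrogen N9, and N9 is joined to the terminal nitrogen N5. The other partner in each member is a terminal alkyne: C4 bears a hydrogen and C3 bears the substituent. In both members two bonds form, C2-C3 and N5-C4, and no bond breaks. C2-N9 drops to a single bond, and C3-C4 goes from a triple to a double bond. The one group that is changed is the substituent on C3, an atom that gains a new bond. In the oxazol-2-yl member it is a five-membered ring holding one oxygen and one nitrogen, attached through the carbon between those two atoms. In the cyanomethyl member it is a methylene group carrying a cyano group. Each product is a five-membered ring of C2, N9, N5, C4 and C3, with N9 and N5 doubly bonded, and with the methyl group and a hydrogen on C2.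

The level and the medium stay the same throughout: B3LYP-D3(BJ)/def2-SVP, in the gas phase; each structure is optimised at B3LYP-D3(BJ)/def2-SVP, and the harmonic frequencies are computed on it at the same level; both members' barriers are counted from the separated molecules; two barriers that lie 1.0 kcal/mol or less apart count as too close to call; a free energy here means 298.15 K and an ideal gas at 1 atm for every molecule; from two separated molecules a barrier in free energy also counts the free motion that is lost when the two move as one at the saddle point, which the electronic energy leaves out.

The barriers in electronic energy are 5.2 kcal/mol for the oxazol-2-yl member and 8.9 kcal/mol for the cyanomethyl member; between the two lies a gap of 3.7 kcal/mol, the oxazol-2-yl member being the lower.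

For the oxazol-2-yl member the barrier in free energy is 19.1 kcal/mol, for the cyanomethyl member it is 22.7 kcal/mol; the oxazol-2-yl member's is the lower by 3.6 kcal/mol.

From electronic energy to free energy the oxazol-2-yl member's barrier moves by +13.9 kcal/mol and the cyanomethyl member's by +13.8 kcal/mol: the gap (the cyanomethyl member's barrier less the oxazol-2-yl member's) goes from +3.7 kcal/mol to +3.6 kcal/mol and so moves by 0.1 kcal/mol.

Among 327 counted pairs that 313 reactions of the class form, by size, the median move is 12.8 kcal/mol for a barrier and 0.6 kcal/mol for a gap, and eight gaps of ten move by 1.1 kcal/mol or less; among the 226 pairs with a called gap in electronic energy the order is the same in free energy for 196, the other way round for none and too close to call for 30; this pair is among those counted.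

Should a further pair of this class come up, the gap in free energy is usually found within 1.1 kcal/mol of the gap in electronic energy; a single barrier is another matter: its median move, 12.8 kcal/mol, is at least twice the gap's, 0.6 kcal/mol; these numbers leave aside how near the harmonic treatment comes to the truth.

This pair's own move of the gap, 0.1 kcal/mol, lies within the 1.1 kcal/mol that covers eight cases of ten; the order of the two holds, with the oxazol-2-yl member the lower in electronic energy as in free energy.

How often such an estimate holds was counted on some computed cases of the class; for further cases it may hold less often.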